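`O=[c:7]1[o:3][n:1][c:8](-[c:4]2ccccn2)[o:2]1>>O=[C:7]=[O:3].c1cc[c:4]([N:1]=[C:8]=[O:2])nc1`

`O=[c:7]1[o:3][n:1][c:8](-[c:4]2ccccc2Cl)[o:2]1>>O=[C:7]=[O:3].Clc1cccc[c:4]1[N:1]=[C:8]=[O:2]`

As drawn, from left to right, either reaction is a loss of carbon dioxide from a dioxazolone to an isocyanate (the Lossen type).

Same in the 2-pyridyl member and the 2-chlorophenyl member: the reactant is a dioxazolone, a five-membered ring with one carbonyl oxygen attached outside the ring and one ring substituent. Walking round the ring gives C7, O3, N1, C8, O2, and back to C7. C7 carries the carbonyl oxygen, and C8 carries the substituent through C4. The bond changes are also shared. C4-N1 forms. C4-C8 breaks, N1-O3 breaks and C7-O2 breaks. C8-O2 gains double-bond character, and O3-C7 gains double-bond character.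

The one thing changed is the group on C8: 2-pyridyl in the 2-pyridyl member, 2-chlorophenyl in the 2-chlorophenyl member. This group sits directly on C8, a reacting atom, and its attachment atom C4 is itself a reacting atom, losing one bond and gaining another. The actual difference is at the ring position next to C4: a ring nitrogen in the 2-pyridyl member, a carbon carrying chlorine in the 2-chlorophenyl member.

Products: carbon dioxide, built from C7, O3 and the carbonyl oxygen, plus an isocyanate in which N1 is bonded to C4 and C8, with O2 on C8. That isocyanate carries the 2-pyridyl group in the 2-pyridyl member and the 2-chlorophenyl group in the 2-chlorophenyl member.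

Which barrier is the lower is said only for gaps over 1.0 kcal/mol; all barriers here are electronic energies in the gas phase; each structure is the one optimised at B3LYP-D3(BJ)/def2-SVP, whatever the level of its energy; the two barriers have the same kind of zero: the reactant at its lowest located minimum.

The 2-pyridyl member comes to a barrier of 41.8 kcal/mol at B3LYP/def2-SVP, the 2-chlorophenyl member to one of 39.5 kcal/mol, a gap of 2.3 kcal/mol with the 2-chlorophenyl member as the lower.

For the 2-pyridyl member the barrier at B3LYP-D3(BJ)/def2-SVP is 41.5 kcal/mol, for the 2-chlorophenyl member it is 39.2 kcal/mol, a gap of 2.3 kcal/mol with the 2-chlorophenyl member as the lower.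

The barriers move by -0.3 kcal/mol for the 2-pyridyl member and by -0.3 kcal/mol for the 2-chlorophenyl member between B3LYP/def2-SVP and B3LYP-D3(BJ)/def2-SVP: taken as the 2-chlorophenyl member's barrier less the 2-pyridyl member's, the gap is -2.3 kcal/mol before the change and after, the same to the tenth.

Across 269 counted pairs of 190 reactions in this class, a single barrier moves by a median of 0.3 kcal/mol, the gap of a pair by a median of 0.1 kcal/mol, signs left aside; eight of ten gaps stay within 0.2 kcal/mol; counted over the 61 pairs whose gap is called at B3LYP/def2-SVP: the same order at B3LYP-D3(BJ)/def2-SVP in 48, the other order in none, too close to call in 13; this pair is among those counted.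

With a further pair of the class in view, take the gap at B3LYP/def2-SVP as the estimate of the gap at B3LYP-D3(BJ)/def2-SVP, usually to within 0.2 kcal/mol; the barriers themselves move at least twice as far: 0.3 kcal/mol in the median against 0.1 kcal/mol; these numbers leave aside how near either level comes to the truth.

Here the gap moves by 0.0 kcal/mol, which is within the allowance of 0.2 kcal/mol; the 2-chlorophenyl member has the lower barrier at B3LYP/def2-SVP and at B3LYP-D3(BJ)/def2-SVP alike: the order holds.

How often such an estimate holds was counted on some computed cases of the class; for further cases it may hold less often.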